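`C[C@:2]1(c2cccc(C#N)c2)[CH:4]=[CH:8][O:3]1`

Two groups sit on C2 in the reaction `C[C@:2]1(c2cccc(C#N)c2)[CH:4]=[CH:8][O:3]1>>C/[C:2](c1cccc(C#N)c1)=[CH:4]/[CH:8]=[O:3]`: a methyl group and an aryl ring whose cyano group stands meta to the ring carbon bonded to C2. C4 and C8 each carry one hydrogen, and O3 carries nothing beyond its two bonds to carbon. The reactant contains a four-membered ring of one oxygen and three carbons, next to the six-membered aryl ring. Within the small ring, C4 and C8 are joined by a double bond, and C8 also bears O3, so the ring is a cyclic enol ether. C2 bears four different groups, namely the methyl group, the aryl ring, O3 and C4, and the reactant is drawn as a single enantiomer.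

The product, `C/[C:2](=[CH:4]/[CH:8]=[O:3])c1cccc(C#N)c1`, is an open chain on the aryl ring. Its atoms run in the sequence C2, C4, C8, O3, with C2 doubly bonded to C4, C4 singly bonded to C8 and C8 doubly bonded to O3. C8 is now an aldehyde carbon, and its hydrogen is the aldehyde hydrogen. C2 is no longer a stereocentre, as it carries a double bond to C4. O3 is bonded to C2 and C8 in the reactant, and to C8 alone in the product. C4 lies between C2 and C8 on both sides of the arrow, and the hydrogens stay on their carbons.

Reading across the arrow, O3-C2 breaks. In the same step, O3-C8 rises to a double bond, C4-C2 rises to a double bond and C8-C4 drops to a single bond. No bond forms between atoms that were apart, and the methyl group, the aryl ring and the cyano group pass through unchanged as drawn. How high is the barrier to this ring opening?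

No structure was relaxed in a solvent: each number there rests on single points at the gas-phase geometries and is set against the gas phase; energies are electronic, at B3LYP-D3(BJ)/def2-SVP, the barrier counted from the minimum at the reactant end of the path; 0.5 kcal/mol or less counts as about the same. The calculation gives this ring opening a barrier of 22.3 kcal/mol in the gas phase. The conductor-like model lowers the barrier by 2.3 kcal/mol in acetonitrile and lowers it by 1.2 kcal/mol in toluene. SMD lowers the barrier by 2.0 kcal/mol in acetonitrile and lowers it by 1.0 kcal/mol in toluene. The conductor-like model and SMD lie within 0.5 kcal/mol of each other in the barrier, for each solvent. The charges are IAO charges. The labelled atoms are the atoms of the small ring as drawn, C2, C4, C8 and O3: O3-C2 breaks, O3-C8 and C4-C2 rise to double bonds, and C8-C4 drops to a single bond. The labelled atoms bear 0.24 e more charge, whatever its sign, at the transition state than at the reactant end of the path. Take 100 steps computed alike whose labelled atoms bear over 0.10 e more charge, signs aside, at the transition state: acetonitrile in the conductor-like model lowers the barrier in 64 of them, leaves it about the same in 20 and raises it in 16; this step is among the 64 with the lower barrier; in SMD acetonitrile lowers this step's barrier.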